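Six atoms make up the ring of reacting atoms at the saddle point, and I read them off the reaction as drawn: `Cl[C:9](=[CH2:2])[CH:5]=[O:3].CCO[CH:1]=[C:8](C)C>>CCO[C@H:1]1[O:3][CH:5]=[C:9](Cl)[CH2:2][C:8]1(C)C`.

Four of them come from `[CH2:2]=[C:9](Cl)[CH:5]=[O:3]`: C2, C9, C5 and O3. The other two come from `CCO[CH:1]=[C:8](C)C`: C1 and C8. I place the groups. C9 carries the chlorine. C2 is a methylene end. C5 carries one hydrogen and is double-bonded to O3. C1 carries the ethoxy group. C8 carries two methyl groups.

Now I work out what has to change. C2-C8 forms. O3-C1 forms. Those are the two new bonds, and each joins one molecule to the other. C2-C9 drops to a single bond. C5-O3 drops to a single bond. C8-C1 drops to a single bond. C9-C5 rises to a double bond. I check this against the product. Its ring has six members and holds one oxygen, O3, which sits between C1 and C5. The chlorine stays on C9.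

The step drawn here, read from left to right, is a hetero-Diels-Alder reaction of a heterodiene with an alkene.

The transition state is exo, with ethoxy as the reference group. The saddle point and the minima on both sides were optimised at B3LYP-D3(BJ)/def2-SVP. Every other level here is a single point on those structures. So I have three questions. What does each other level do to the barrier? How high is the barrier at each level? What reaction energy does each level give?

What follows is electronic energy at B3LYP-D3(BJ)/def2-SVP in the gas phase, with each barrier counted from the separated molecules, wherever nothing else is named.

I begin with the dispersion term inside the geometry's own level. At B3LYP-D3(BJ)/def2-SVP, in electronic energy, the D3(BJ) dispersion term lowers the barrier, counted from the separated molecules, by 9.2 kcal/mol. Next I keep the basis set and change the functional. Set against B3LYP-D3(BJ)/def2-SVP, PBE0-D3(BJ)/def2-SVP//B3LYP-D3(BJ)/def2-SVP lowers the barrier, counted from the separated molecules, by 1.7 kcal/mol; both barriers are in electronic energy in the gas phase. Then I change the functional and the basis set in one move. Set against B3LYP-D3(BJ)/def2-SVP, ωB97M-V/def2-TZVP//B3LYP-D3(BJ)/def2-SVP raises the barrier, counted from the separated molecules, by 7.0 kcal/mol; both barriers are in electronic energy in the gas phase.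

Now the barriers, in the same order. I start from the geometry's own level, where the step has a 7.9 kcal/mol barrier above the separated molecules, in electronic energy at B3LYP-D3(BJ)/def2-SVP in the gas phase. With the dispersion term taken away, I write down a 17.1 kcal/mol barrier above the separated molecules, in electronic energy at B3LYP/def2-SVP//B3LYP-D3(BJ)/def2-SVP in the gas phase. The next level gives a 6.2 kcal/mol barrier above the separated molecules, in electronic energy at PBE0-D3(BJ)/def2-SVP//B3LYP-D3(BJ)/def2-SVP in the gas phase. The last level gives a 14.9 kcal/mol barrier above the separated molecules, in electronic energy at ωB97M-V/def2-TZVP//B3LYP-D3(BJ)/def2-SVP in the gas phase.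

That leaves the two ends of the path, and I keep the order. I start with a reaction energy of -36.2 kcal/mol between the separate, relaxed molecules of the two sides, in electronic energy at B3LYP-D3(BJ)/def2-SVP in the gas phase. Then I note a reaction energy of -26.7 kcal/mol between the separate, relaxed molecules of the two sides, in electronic energy at B3LYP/def2-SVP//B3LYP-D3(BJ)/def2-SVP in the gas phase. After that comes a reaction energy of -44.8 kcal/mol between the separate, relaxed molecules of the two sides, in electronic energy at PBE0-D3(BJ)/def2-SVP//B3LYP-D3(BJ)/def2-SVP in the gas phase. I finish with a reaction energy of -37.6 kcal/mol between the separate, relaxed molecules of the two sides, in electronic energy at ωB97M-V/def2-TZVP//B3LYP-D3(BJ)/def2-SVP in the gas phase.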